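Start at the reactant end of the path, and take nothing on trust that has gone unchecked. The left side of this reaction is the place to stand: `C[C:7]([CH3:4])=[C:5](C)[C:8](c1ccc(C(F)(F)F)cc1)=[O:9]>>C[C:7](=[CH2:4])/[C:5](C)=[C:8](/c1ccc(C(F)(F)F)cc1)[OH:9]`. The step drawn here, read from left to right, is a [1,5] sigmatropic shift of hydrogen from a methyl group, cis to the carbonyl group, to the oxygen of an enone or enal, giving a dienol.

Read the left side atom by atom. C4 is a methyl carbon on C7, and it carries H4. C7 holds a second methyl group and is double-bonded to C5. C5 holds a methyl group of its own and is joined to C8, the carbonyl carbon, whose oxygen is O9. C8 also bears an aromatic ring with the trifluoromethyl group on it. On the right side, the former H4 stands on O9 and C4 is a methylene end. H4-C4 breaks and H4-O9 forms. C4-C7 rises to a double bond, and C5-C8 rises to a double bond. C7-C5 drops to a single bond, and C8-O9 drops to a single bond.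

That much the drawing settles. It carries no distance and no energy, and a sceptic asks for both. Those have to come from the calculation, and each claim from here on gets the same test: a named atom, a named bond, a number. The terms of that test need stating. What follows is electronic energy at B3LYP-D3(BJ)/def2-SVP in the gas phase, with each barrier counted from the minimum at the reactant end of the path, wherever nothing else is named. For the bonds, the charges are IAO charges and the bond orders are of Wiberg's kind, in the IAO basis.

Take H4 on its own. How far does it stand from O9 near the start of the stretch, and how much of H4-C4 is there? The point at 2% of the stretch of the path in which the bonds change has an electronic energy at B3LYP-D3(BJ)/def2-SVP in the gas phase of 9.7 kcal/mol above the minimum at the reactant end of the path, with 1.87 Å for H4-O9 (bond order 0.04), 1.10 Å for H4-C4 (0.89).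

Where does the transition state lie? 45% of the stretch of the path in which the bonds change lies before the transition state. How far have the bonds come there? Judged by how far the bond changes have come at the transition state, 53% on average (under 40% early, over 60% late), the transition state is central; the per cent of the stretch says where it lies on the way, which is another measure. Along the path the bonds change in one stage.

A position on the path is one thing, its height another. How high is that transition state? The path carries a barrier that comes to 27.7 kcal/mol in electronic energy above the minimum at the reactant end of the path at B3LYP-D3(BJ)/def2-SVP in the gas phase. Beside it stands a barrier that comes to 31.6 kcal/mol in electronic energy above the minimum at the reactant end of the path at ωB97M-V/def2-TZVP//B3LYP-D3(BJ)/def2-SVP in the gas phase.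

Back to H4, on the far side of the transition state. What do H4-O9 and H4-C4 look like there? The point at 51% of the stretch of the path in which the bonds change has an electronic energy at B3LYP-D3(BJ)/def2-SVP in the gas phase of 26.4 kcal/mol above the minimum at the reactant end of the path, with 1.14 Å for H4-O9 (bond order 0.53), 1.47 Å for H4-C4 (0.32).

At 51% of that stretch the path is not yet at its end: the energy there lies 15.7 kcal/mol above the minimum at the product end of the path. The full step carries a 10.7 kcal/mol reaction energy in electronic energy between the minima at the two ends of the path at B3LYP-D3(BJ)/def2-SVP in the gas phase.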